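Take the reaction as drawn, `[CH:2]#[N+:4][CH2-:3].CC(C)/[CH:8]=[CH:7]/[N+](=O)[O-]>>CC(C)[C@H:8]1[CH:2]=[N:4][CH2:3][C@@H:7]1[N+](=O)[O-]`, and look at what sits on each reacting atom. What does C8 carry? It carries an isopropyl group and one hydrogen, and its double-bond neighbour C7 carries the nitro group and one hydrogen. The drawing sets those two groups on opposite sides of the double bond. Now the other molecule, a nitrile ylide. Its chain has three heavy atoms: C2 bears one hydrogen and is triple-bonded to N4, N4 bears the formal positive charge, and C3 is a methylene end with the formal negative charge. Neither end of that chain carries a substituent, so every group in this reaction comes in on the alkene.

What has to happen to reach the product? Walk round the ring as drawn: C8, C2, N4, C3, C7 and back to C8. Three atoms from the ylide and two from the alkene make a ring of five atoms. So C2-C8 forms and C3-C7 forms. Which end of the ylide meets which alkene carbon? The drawing tells you: the triple-bonded end C2 meets the carbon with the isopropyl group, and the methylene end C3 meets the carbon with the nitro group. C8-C7 drops to a single bond. And the triple bond of the ylide? It stands as a carbon-nitrogen double bond in the product, so the ring is a cyclic imine. The formal charges on N4 and C3 are gone, and the nitro group keeps its own. The isopropyl group now stands on C8, next to the imine carbon C2, the nitro group stands on C7, next to the methylene carbon C3, and C7 and C8 are both stereocentres.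

How high is the barrier for this step? Each number in a solvent rests on single points at the gas-phase geometries, in electronic energy at B3LYP-D3(BJ)/def2-SVP, and is set against the gas phase; the barrier is counted from the complex of the two partners; up to 0.5 kcal/mol counts as about the same. The calculation gives a barrier of 4.2 kcal/mol in the gas phase. Acetonitrile lowers the barrier by 2.7 kcal/mol in the conductor-like model and lowers it by 2.0 kcal/mol in SMD. Toluene lowers the barrier by 1.4 kcal/mol in the conductor-like model and lowers it by 0.8 kcal/mol in SMD. Acetonitrile leaves the barrier 1.3 kcal/mol below where toluene leaves it, both in the conductor-like model. Charges are IAO charges. The labelled atoms are C2, N4 and C3 of the ylide and C7 and C8 of the alkene; at them C2-C8 forms, C3-C7 forms and C8-C7 drops to a single bond. Signs aside, the labelled atoms bear 0.15 e less charge at the transition state than at the reactant end of the path. Take 100 steps computed alike whose labelled atoms bear over 0.10 e less charge, signs aside, at the transition state: acetonitrile in the conductor-like model lowers the barrier in 31 of them, leaves it about the same in 35 and raises it in 34; this step is among the 31 with the lower barrier; in SMD acetonitrile lowers this step's barrier.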